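What can be trusted before any calculation? Only the drawing, so begin there. The starting structure is `C[CH2:4][C:2]1([Se@:6](C)=[O:8])CCCCC1`, and the same molecule, marked at the carbon that holds the other reacting hydrogen, is `CC[C:2]1([Se@:6](C)=[O:8])CCCC[CH2:1]1`. C2 sits in a six-membered ring and carries no hydrogen. Its substituents are the ring, an ethyl group and Se6. Se6 in turn bears a methyl group and O8, which is drawn with a double bond to selenium. What stands next to C2? C4 is the methylene carbon of the ethyl group and holds H4. C1 is a ring carbon and holds H1.

Which bonds must change? Both paths break the bond from C2 to selenium, drop Se6-O8 to a single bond and hand a hydrogen to O8. They part over which hydrogen goes. Path 1 is drawn as `C[CH2:4][C:2]1([Se@:6](C)=[O:8])CCCCC1>>C[CH:4]=[C:2]1CCCCC1.C[Se:6][OH:8]`. Here H4-O8 forms, H4-C4 breaks and C4-C2 rises to a double bond outside the ring. Path 2 is drawn as `CC[C:2]1([Se@:6](C)=[O:8])CCCC[CH2:1]1>>CC[C:2]1=[CH:1]CCCC1.C[Se:6][OH:8]`. Here H1-O8 forms, H1-C1 breaks and C1-C2 rises to a double bond inside the ring. Each path leaves the same second product, `C[Se]O`. The alkenes are what differ: `CC=C1CCCCC1` on path 1 and `CCC1=CCCCC1` on path 2. Each double bond carries three carbon groups.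

What might one expect from these drawings alone? The forecaster reasoned that the decision would rest on how easily each hydrogen could be brought close to the selenium. It reasoned that the ethyl group could rotate freely and place H4 beside selenium at almost no cost. It thought that C1 would be held by the ring and that H1 could reach that position only by twisting the ring. The forecaster expected that path 1 would have the lower barrier and that the gap between the two barriers would be clear.

Energies now enter, and their terms come with them: energies are given in electronic energy at ωB97M-V/def2-TZVP//B3LYP-D3(BJ)/def2-SVP in the gas phase and a barrier is counted from the reactant at its lowest located minimum, unless something else is named. The blind forecast that path 1 would have the lower barrier holds: the barrier in electronic energy above the reactant at its lowest located minimum at ωB97M-V/def2-TZVP//B3LYP-D3(BJ)/def2-SVP in the gas phase on path 1, 25.0 kcal/mol, is lower than that on path 2, 27.5 kcal/mol. As for the size of the gap, the blind forecast of 3.0 kcal/mol for the gap by which path 1 would lie below the other, both barriers taken in electronic energy above the reactant at its lowest located minimum at ωB97M-V/def2-TZVP//B3LYP-D3(BJ)/def2-SVP in the gas phase, came out 0.5 kcal/mol too large, which counts as a hit. Put as a difference, the barrier in electronic energy above the reactant at its lowest located minimum at ωB97M-V/def2-TZVP//B3LYP-D3(BJ)/def2-SVP in the gas phase of path 2 lies 2.5 kcal/mol above that of path 1, and path 1 is favoured over path 2, of the paths computed.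

A barrier is one number for each path, and it is silent on what the atoms are doing at the top. How far has each bond moved there, and what does that phrase mean? By bond order is meant the Wiberg bond order in the IAO basis, by charge the IAO charge, at B3LYP-D3(BJ)/def2-SVP. On path 1, H4-O8 has covered 43% of the way to its product bond order at the transition state of path 1, and H4-C4 has covered 45% of the way to its product bond order. Is the hydrogen shared evenly between its two partners? H4-C4 and H4-O8 are about equally far along at the transition state of path 1. And the bond to selenium? At the transition state of path 1, C2-Se6 and H4-C4 are about equally far along.

Path 2 now gets the questions in turn. H1-O8 has covered 41% of the way to its product bond order at the transition state of path 2, and H1-C1 has covered 43% of the way to its product bond order. Again the hydrogen needs checking: at the transition state of path 2, H1-C1 and H1-O8 are about equally far along. Where on the path do these saddle points stand? The transition state is central in both paths.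

Do charges tell the two apart? Three atoms deserve a look on each path: the moving hydrogen, the carbon giving it up, and selenium. Path 1 shows H4 with a charge of 0.22 e at the transition state of path 1, C4 with a charge of -0.28 e and Se6 with a charge of 0.66 e. Path 2 shows H1 with a charge of 0.22 e at the transition state of path 2, C1 with a charge of -0.28 e and Se6 with a charge of 0.64 e. What of the remaining reacting atoms and the bond to selenium? The two paths are about the same in the share of its change in bond order that C2-Se6 has made, the charge on C2 and the charge on O8, all at the transition state.

Could the products hold the answer? The reaction energy in electronic energy between the separate, relaxed molecules of the two sides at ωB97M-V/def2-TZVP//B3LYP-D3(BJ)/def2-SVP in the gas phase on path 1, 0.7 kcal/mol, and that on path 2, 0.0 kcal/mol, are about the same. One check remains, the level used for the geometries: the barrier in electronic energy above the reactant at its lowest located minimum at B3LYP-D3(BJ)/def2-SVP in the gas phase on path 2, 18.3 kcal/mol, is higher than that on path 1, 17.1 kcal/mol.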